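`N#CC/[CH:9]=[CH:8]\[CH2:1][O:2][CH:5]=[CH2:4]>>N#CC[C@@H:9]([CH2:4][CH:5]=[O:2])[CH:8]=[CH2:1]`

`Fc1ccc(/[CH:9]=[CH:8]\[CH2:1][O:2][CH:5]=[CH2:4])cc1>>Fc1ccc([C@@H:9]([CH2:4][CH:5]=[O:2])[CH:8]=[CH2:1])cc1`

The pair shown is made of two reactions of a single class: from left to right as drawn, a Claisen-type [3,3]-sigmatropic rearrangement of an allyl vinyl or allyl aryl ether, sulfide or amine each time.

Both reactions share one chain of six atoms, C4, C5, O2, C1, C8 and C9, and both change the same bonds along it. On the left-hand side of the cyanomethyl member stands an open-chain ether: O2 links a vinyl unit, C5 and C4, to an allyl unit, C1, C8 and C9. The left-hand side of the 4-fluorophenyl member is an ether of that same build. The right-hand side of each member is an aldehyde: C5 carries O2 as its carbonyl oxygen, C4 links C5 to C9, and C9 bears a vinyl unit, C8 and C1. Between the two sides, C4-C9 forms and O2-C1 breaks. C5-O2 rises to a double bond, C1-C8 rises to a double bond, C4-C5 drops to a single bond and C8-C9 drops to a single bond. The one group that is changed is the substituent on C9: a cyanomethyl group in the cyanomethyl member, a 4-fluorophenyl group in the 4-fluorophenyl member. On both sides of each reaction this group is bound directly to C9, an atom whose bonds change. The cyano group is attached to C9 through a methylene carbon; the fluorine stands on the ring carbon opposite the attachment to C9.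

Right-hand side less left-hand side, taken between the reactant and the product, each at its lowest located minimum: that is either member's reaction energy; neither kind of energy has structures of its own: structures and harmonic frequencies are those of B3LYP-D3(BJ)/def2-SVP; two reaction energies within 1.0 kcal/mol of each other are too close to call; otherwise the more negative one is named as the lower; the four reaction energies are computed at B3LYP-D3(BJ)/def2-SVP for the gas phase; the conditions behind a free energy are an ideal gas at 1 atm for each molecule, and 298.15 K. The cyanomethyl member has a reaction energy of -19.4 kcal/mol in electronic energy, the 4-fluorophenyl member one of -13.6 kcal/mol; the cyanomethyl member's reaction energy is the lower of the two, by 5.8 kcal/mol. In free energy the reaction energy of the cyanomethyl member is -19.0 kcal/mol and that of the 4-fluorophenyl member -14.5 kcal/mol; the difference comes to 4.5 kcal/mol, and the lower value belongs to the cyanomethyl member. Run the 4-fluorophenyl member's reaction forwards and the cyanomethyl member's backwards, on paper: the energy of that exchange is the 4-fluorophenyl member's reaction energy less the cyanomethyl member's. The step from electronic energy to free energy changes the reaction energy of the cyanomethyl member by +0.4 kcal/mol and that of the 4-fluorophenyl member by -0.9 kcal/mol; the difference was +5.8 kcal/mol and becomes +4.5 kcal/mol: a change of 1.3 kcal/mol. For this class the count runs over 1,477 pairs, which draw on 1,515 reactions: one reaction energy shifts by 0.7 kcal/mol and a pair's difference by 0.6 kcal/mol (median sizes); in eight pairs out of ten the difference changes by 1.2 kcal/mol at most; a lower member can be named in electronic energy in 1,083 pairs: in free energy the same member is lower in 939, the other in none, and the call is too close in 144; this pair was itself counted. On a further pair from this class, carry the difference in electronic energy over unchanged; eight times out of ten the difference in free energy lies within 1.2 kcal/mol of that; the ranking is kept in 939 of 1,083 ranked pairs; one reaction energy alone shifts by 0.7 kcal/mol in the median, more than the 0.6 kcal/mol of a difference but short of double; what is measured is the change of the kind of energy, not the error of the harmonic treatment. In this pair the difference changes by 1.3 kcal/mol, outside the rule's 1.2 kcal/mol; the ranking is the same both times: the cyanomethyl member lies lower in electronic energy and in free energy.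

How often such an estimate holds was counted on some computed cases of the class; for further cases it may hold less often.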